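Case A, `C=CCc1[cH:8][c:1]([c:4](OC(=O)c2ccccc2)cc1)-[c:6]1[cH:3]c(CC=C)cc[c:5]1[OH:7]`, is read from its allyl end: the chain leads onto a benzene ring, the path runs round that ring to C6, and the bond C6-C1 carries it onto a further benzene ring, which holds a benzoyloxy group and another allyl chain. Around C6-C1 of case A, C4 bears an ester oxygen, C8 bears a hydrogen, C5 bears a hydroxy group and C3 bears a hydrogen. The origin of coordinates and energies is a neural network potential named OrbMol v2.

Case B, `n1[c:10]([c:14]([cH:15]nc1N)-[c:13]1[cH:9]cnc[c:12]1-[c:16]1cocc1)C1CC1`, is read from its amino group: this sits on a pyrimidine ring, a cyclopropyl ring hangs on that pyrimidine at C10, and the path reaches C14. The bond C13-C14 then leads onto a pyridine ring, and the C12 of that pyridine is bonded to C16 of a furan ring. Around C13-C14 of case B, C9 bears a hydrogen, C12 bears an aryl ring, C15 bears a hydrogen and C10 bears a branched alkyl carbon. The group joined through C12-C16 of case B turns as well.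

Case C, `NC(=O)c1cc[c:21](-[n:19]2c(c[cH:23][c:24]2-[c:17]2[c:20](cc(c[cH:18]2)Cl)O)CCC(O)=O)c(c1)C`, is read from its methyl group: this sits on a benzene ring that also carries a primary amide, and C21 of that ring is bonded to N19 of a pyrrole. The pyrrole holds a propanoic acid chain on its far side, and its C24 is bonded to C17 of a phenol ring that carries a chlorine atom. Around C24-C17 of case C, C23 bears a hydrogen, N19 bears an aryl ring, C18 bears a hydrogen and C20 bears a hydroxy group.

In each the step is the passage of two joined aromatic rings through one plane. The passage through that form can be followed atom by atom in each drawing. In the flat form of case A C5 lines up with C8, and C3 with C4. The twist about C6-C1 of case A is about 55° in the form it leaves, 5° at the saddle and about 60° in the form it reaches. On the edge where C5 of case A faces C8, the closest contact at the transition state is O7···H8 at 1.97 Å. In the flat form of case B C12 lines up with C15, and C9 with C10. The twist of one ring against the other of case B moves from about 75° through 3° at the transition state to about 75°. At the saddle point, where C12 of case B meets C15, C16···H15 is down to 2.19 Å. In the flat form of case C N19 lines up with C18, and C23 with C20. The twist of one ring against the other of case C is about 45° in the form it leaves, 10° at the saddle and about 55° in the form it reaches. Where N19 of case C passes C18, C21···H18 closes to 2.26 Å at the saddle.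

How do these barriers rank? The energy profiles of the rotations supply the answer. Barriers count from the starting minimum, as gas-phase electronic energy. The profiles give a climb of 9.9 kcal/mol to the saddle point for case A and a saddle point 15.1 kcal/mol above the start for case B. They also give a climb of 4.4 kcal/mol to the saddle point for case C. Each barrier comes from one starting conformer only. Counted from the start, the final form of case A is 1.3 kcal/mol higher. The end of case B lies at 0.3 kcal/mol against the start, which counts as level. The end of case C lies 2.7 kcal/mol above the start. The potential was trained to match ωB97M-V/def2-TZVPD. The ranking can now be stated in full. The barriers rise in the order case C, case A, case B. Some remarks go with this order when the drawings are set side by side. These molecules differ in more than the groups beside the axis. A last remark concerns the search along each rotation. One way over the top was located per molecule, and more may exist.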